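Looking at `O=CO[CH2:3][N:6]=[CH2:2]` next to `[O-]/C=[O+]/[CH-:3][NH+:6]=[CH2:2]`, the forecaster thought at once of a hydrogen hopping between two neighbouring atoms. Let us put that on the board. C3 carries H3 and sits between the ester oxygen and N6, and N6 is doubly bonded to the methylene carbon C2. In the product the former H3 stands on N6, C3 is drawn with a negative formal charge, and N6 with a positive one. So C3-H3 breaks and N6-H3 forms, and the reacting atoms C3, H3 and N6 close a ring of three atoms at the transition state.

Now we follow the forecaster's reasoning. The forecaster argued that a ring this tight would give the migrating hydrogen poor overlap with both of its partners. It reasoned that such a shift should therefore be costly when nothing helps to carry the hydrogen across. The forecaster thought the ester oxygen on C3 and the formyl group beyond it could take up some of the negative charge growing on carbon, and it thought the methylene end on nitrogen could spread that charge too. In the forecaster's view this help would be limited. The forecaster judged that a product with separated charges should lie above the reactant when no medium surrounds it. From that it inferred that the transition state would sit on the product side, and it pictured the hydrogen closer to nitrogen than to carbon. Both partial bonds were expected to be stretched.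

What does the calculation give? We begin with geometry. At the start we have a C3-H3 distance of 1.11 Å at the reactant end of the path, and the bond that awaits H3 ends as an N6-H3 distance of 1.02 Å at the product end of the path. In between, the saddle point shows 1.20 Å for N6-H3 and 1.43 Å for C3-H3 at the transition state. The motion over the top carries a single imaginary frequency of 1654i cm-1. Within that mode, C3-H3 makes up 54% of the stretching of the two forming and breaking bonds in the imaginary mode, and N6-H3 makes up 46% of the stretching of the two forming and breaking bonds in the imaginary mode.

Next we ask how far each bond has gone, and for that we need a convention: by bond order is meant the Wiberg bond order in the IAO basis, by charge the IAO charge, at B3LYP-D3(BJ)/def2-SVP. The calculation gives C3-H3 with a bond order of 0.35 at the transition state and N6-H3 with a bond order of 0.50. Put as progress, C3-H3 has covered 62% of the way to its product bond order, and N6-H3 has covered 58% of the way to its product bond order. On the two bonds against each other, at the transition state, C3-H3 and N6-H3 are about equally far along, and the calculation gives a synchronicity of 0.96 at the transition state. The path has a single stage. The double bond to the methylene end also takes part, and the calculation gives C2-N6 with a bond order of 1.63 at the transition state.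

What about the charge that the forecaster worried about? On carbon the calculation gives a charge of 0.05 e on C3 at the reactant end of the path and then a charge of -0.04 e on C3 at the transition state. The hydrogen goes from a charge of 0.14 e on H3 at the reactant end of the path to a charge of 0.28 e on H3 at the transition state.

Now the energies, and again a convention comes with them: unless something else is named, an energy here is an electronic energy at ωB97M-V/def2-TZVP on geometries from B3LYP-D3(BJ)/def2-SVP in the gas phase, and a barrier is counted from the minimum at the reactant end of the path. For the climb the calculation gives a barrier of 71.0 kcal/mol in electronic energy above the minimum at the reactant end of the path at ωB97M-V/def2-TZVP//B3LYP-D3(BJ)/def2-SVP in the gas phase. For the whole step it gives a reaction energy of 36.5 kcal/mol in electronic energy between the minima at the two ends of the path at ωB97M-V/def2-TZVP//B3LYP-D3(BJ)/def2-SVP in the gas phase.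

We can now go through the guesses one at a time. On the height of the climb, the blind forecast of 56.0 kcal/mol for the barrier in electronic energy above the minimum at the reactant end of the path at ωB97M-V/def2-TZVP//B3LYP-D3(BJ)/def2-SVP in the gas phase came out 15.0 kcal/mol too low. On where the saddle point sits along the path, the blind forecast that the transition state would be late does not hold: this is a central transition state. On the bond to nitrogen, the blind forecast of 1.28 Å for N6-H3 at the transition state came out 0.08 Å too long, which counts as a hit. On the bond to carbon, the forecast of 1.40 Å for C3-H3 came out 0.03 Å too short, which counts as a hit.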